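A: How high is the barrier for this step?

B: Start with the drawing: `NS(=O)(=O)c1ccc(Nc2ncc3c(n2)CCC[C:3]3=[O:5])cc1.[FeH2:1]<-1<-2(<-[C-]#[O+])<-[P](C)(CC[NH:7]2CC[P:6]1(C)C)C>>[FeH+:1]<-1<-2(<-[NH:7](CC[P]1(C)C)CC[P:6]2(C)C)<-[C-]#[O+].NS(=O)(=O)c1ccc(Nc2ncc3c(n2)CCC[C@@H:3]3[O-:5])cc1`.

A: What sits on the metal?

B: At the start Fe1 holds carbon monoxide and an amine pincer with two dimethylphosphino arms. Fe1 also holds H1a and H1b, and N7 joins the phosphorus arms through ethylene chains and carries H7. The partner is a ketone: C3 carries O5 in a carbon ring fused to a diazine ring, and that diazine ring bears an amino link to a benzene ring with a sulfonamide group. At the start the two molecules form one complex.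

A: What changes?

B: By the drawing, C3-H1b forms, and Fe1-H1b breaks. The step is the shift of a hydride from a pincer complex of iron to a carbonyl group, as far as the ion pair.

A: And the method?

B: Both geometries and energies stem from a neural network potential named OrbMol v2.

A: Was there a forecast?

B: The forecaster had the structures, the type of step, the method and a remark on the start, and no number. It took the iron centre for electron-rich, with the phosphine arms and the amine pushing density onto the metal and H1b sitting opposite H1a, which made H1b very hydridic and its bond to Fe1 weak. It took C3 for a good electrophile, a ketone carbon on an electron-poor diazine ring with only weak donation from the sulfonamide-bearing aniline, and it saw easy access past the small methyl groups on phosphorus. It pictured H7 guiding the approach and steadying the growing alkoxide at O5, which pointed to a gentle climb, though it charged a real cost for parting charges in the gas phase. It judged the finish modestly uphill, since the gain from trading a metal hydride for a carbon-hydrogen bond was offset by that separation, and the pair lived only on electrostatics and the contact between H7 and O5. A mildly uphill step, it reasoned, had a somewhat late saddle point.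

A: And the calculation?

B: OrbMol v2 was fitted to ωB97M-V/def2-TZVPD; a small network trained at that level on like steps corrected its electronic energies. The complex was taken as a singlet throughout. The scale is gas-phase electronic energy, from the starting form. The step needs a climb of 9.1 kcal/mol to the saddle point. The barrier starts from a single conformer and arrangement of the partners, and a lower one may exist. On the barrier the forecaster gave 11.0 kcal/mol, which is 1.9 kcal/mol too high.

A: And the energy of the finish?

B: Counted from the start, the final form is 6.2 kcal/mol higher. On end minus start the forecaster offered 4.0 kcal/mol, which is 2.2 kcal/mol too low. That leaves 2.9 kcal/mol for the reverse step. One barrier of the step, forward or back, is near the error of the method. Zero-point energy is left out of the electronic energies, and a hydrogen moves in this step.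

A: What does the finish hold together?

B: The step ends at an ion pair, in which O5 is held by H7 on N7. It is not drawn, but at the end H1b is still held by Fe1 as well.

A: Which atoms carry the story at the top?

B: At the top C3-H1b stands at 1.58 Å. On C3-H1b at the transition state the forecaster named 1.50 Å, which is 0.08 Å too short. Fe1-H1b is 1.67 Å at the top. The guess of 1.68 Å for Fe1-H1b at the transition state proved 0.01 Å too long. At the top O5···H7 reads 1.72 Å, and at the top N7-H7 measures 1.04 Å. O5-C3 is 1.26 Å at the top. At the top Fe1-H1a reads 1.53 Å, and at the top Fe1-N7 measures 2.06 Å. At the top Fe1-P6 stands at 2.19 Å. No bond lengths are given for the start and the end, as too few were checked. This is a single step of the cycle, from a complex taken as formed.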